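Notes to self on the ring opening of `CC[C@H]1O[C@H]2C[C@H]21`. What the forecaster could see: the two drawn structures, the labels, the list of bonds that change, and the level and medium of the question. What it could not see: any energy, any length, any bond order from the calculation.

The labelled reaction is `CC[C@H]1[O:9][C@H:6]2C[C@@H:5]12>>CC[C@H]1[O+:9]=[C-:6]C[CH2:5]1`. Reading it off the drawing: the reactant has a three-membered carbon ring fused to a four-membered ring that holds O9. C6 and C5 are the two atoms shared by both rings, C6 is bonded to O9, and C6 carries H6. In the step C6-C5 breaks, C6-H6 breaks, and C5-H6 forms. The fused edge is gone, so what remains is a single five-membered ring, `CC[C@@H]1[CH2:5]C[C-:6]=[O+:9]1`. In it C5 has its new hydrogen, and C6 is drawn with a formal negative charge beside a formally positive O9. The ethyl group sits on the ring carbon between O9 and C5 and takes no part in the bond changes.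

Now the forecast. The forecaster reasoned that the step is the reverse of a carbene inserting into a carbon-hydrogen bond. It reasoned that such insertions run strongly downhill over small barriers, so the reverse should be strongly uphill. The barrier was therefore expected to lie close to the whole reaction energy plus an increment. The forecaster thought that donation from the oxygen and the opening of the small ring would help, but that the trade of bonds would still cost a great deal. From a step so uphill the forecaster inferred that the transition state would look like the product. H6 was expected to be almost attached to C5, with C5-H6 only slightly stretched beyond a normal bond. C6-C5 was expected to be already well past bonding distance.

On to the calculation, geometry before energy. The three-atom ring at the saddle point is made of C5, C6 and H6, with O9-C6 outside it. At the start the optimised structure has C6-H6 measuring 1.09 Å at the reactant end of the path and C6-C5 measuring 1.51 Å. For the new bond to hydrogen the saddle point shows C5-H6 measuring 1.34 Å at the transition state. The forecast of 1.28 Å for C5-H6 was 0.06 Å too short, which counts as a hit. The bond that H6 leaves comes with C6-H6 measuring 1.39 Å. The ring bond that opens appears with C6-C5 measuring 1.86 Å. On this distance, the forecast of 2.15 Å for C6-C5 was 0.29 Å too long.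

The motion across the saddle point has a single imaginary frequency of 1268i cm-1. Within that mode, of the stretching of the three forming and breaking bonds in the imaginary mode, C6-H6 makes up 51%, and of the stretching of the three forming and breaking bonds in the imaginary mode, C5-H6 makes up 47%. For the carbon-carbon stretch, of the stretching of the three forming and breaking bonds in the imaginary mode, C6-C5 makes up 1%.

A convention is needed before asking how far the bonds have come: charges are IAO charges and bond orders are Wiberg bond orders in the IAO basis, at B3LYP-D3(BJ)/def2-SVP. The computed structure carries a C5-H6 bond order of 0.46 at the transition state, a C6-H6 bond order of 0.45 and a C6-C5 bond order of 0.51. The bond outside the ring has an O9-C6 bond order of 1.04. Turned into progress, on average the three forming and breaking bonds stand at 49% of their change in bond order. The analysis also assigns a synchronicity of 0.97 at the transition state, and along the path the bonds change in one stage. As to where the saddle point sits on the path, the blind forecast that the transition state would be late does not hold: the transition state is central.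

Charges, for later reference: the carbon that gives up H6 is C6 with a charge of 0.09 e at the reactant end of the path and C6 with a charge of -0.02 e at the transition state.

Last, the energies. Convention: energies are given in electronic energy at M06-2X/def2-TZVP//B3LYP-D3(BJ)/def2-SVP in the gas phase, unless something else is named, and a barrier is counted from the minimum at the reactant end of the path. From end to end the step comes with an 8.9 kcal/mol reaction energy in electronic energy between the minima at the two ends of the path at M06-2X/def2-TZVP//B3LYP-D3(BJ)/def2-SVP in the gas phase. The climb to the saddle point is a barrier of 59.6 kcal/mol in electronic energy above the minimum at the reactant end of the path at M06-2X/def2-TZVP//B3LYP-D3(BJ)/def2-SVP in the gas phase. At this level the step is less uphill, and the barrier lies further above the reaction energy, than the forecaster expected. The blind forecast of 72.0 kcal/mol for the barrier in electronic energy above the minimum at the reactant end of the path at M06-2X/def2-TZVP//B3LYP-D3(BJ)/def2-SVP in the gas phase was 12.4 kcal/mol too high.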